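`COC(=O)[C:2]1=[CH:10][C@@H:8]2[C:4](=O)[O:11][C@H:7]1[C:1](c1cccs1)=[CH:5]2`

Notes to self: read the drawing first. C2 carries the methyl ester and is double-bonded to C10. C1 carries the thienyl group and is double-bonded to C5. C7 and C8 are the bridgeheads. C7 holds O11 and is joined to C2 and C1, while C8 holds the lactone carbonyl carbon C4 and is joined to C10 and C5. So both substituted alkene carbons flank C7, and the lactone unit O11-C4 spans the two bridgeheads.

The whole step as drawn: `COC(=O)[C:2]1=[CH:10][C@@H:8]2[C:4](=O)[O:11][C@H:7]1[C:1](c1cccs1)=[CH:5]2>>COC(=O)[c:2]1[cH:10][cH:8][cH:5][c:1](-c2cccs2)[cH:7]1.O=[C:4]=[O:11]`. The step drawn here, read from left to right, is a retro-Diels-Alder loss of carbon dioxide from the bicyclic adduct of a 2-pyrone and an alkyne. C8-C4 breaks and C7-O11 breaks. O11 and C4 leave as carbon dioxide. The ring through C7, C2, C10, C8, C5 and C1 ends up as a benzene ring carrying both substituents.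

How high should the climb be from the structures alone? The forecaster reasoned that the forming benzene ring would repay part of both cleavages already at the saddle point. It reasoned that the ester group and the thienyl group would each help a little through conjugation with that ring. The forecaster assumed that neither group would add any new hindrance. The forecaster judged the step to be downhill because a benzene ring and carbon dioxide should outweigh the loss of two sigma bonds.

Now the numbers, and first the convention: unless something else is named, an energy here is an electronic energy at ωB97M-V/def2-TZVP on geometries from B3LYP-D3(BJ)/def2-SVP in the gas phase, and a barrier is counted from the reactant at its lowest located minimum. The calculation comes to a 20.3 kcal/mol barrier in electronic energy above the reactant at its lowest located minimum at ωB97M-V/def2-TZVP//B3LYP-D3(BJ)/def2-SVP in the gas phase. The blind forecast of 22.0 kcal/mol for the barrier in electronic energy above the reactant at its lowest located minimum at ωB97M-V/def2-TZVP//B3LYP-D3(BJ)/def2-SVP in the gas phase lies 1.7 kcal/mol over the calculated value and counts as a hit.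

Where does the count start? The minimum at the reactant end of the path is a starting point of its own, and from there the saddle point stands at a 20.3 kcal/mol barrier in electronic energy above the minimum at the reactant end of the path at ωB97M-V/def2-TZVP//B3LYP-D3(BJ)/def2-SVP in the gas phase.

Next, the level of theory: the barrier in electronic energy above the reactant at its lowest located minimum in the gas phase, always with the saddle point and the minima on both sides as optimised at B3LYP-D3(BJ)/def2-SVP, comes to 16.0 kcal/mol at B3LYP-D3(BJ)/def2-SVP, 14.1 kcal/mol at B3LYP-D3(BJ)/def2-TZVP, 20.5 kcal/mol at M06-2X/6-311+G(d,p), 19.4 kcal/mol at ωB97X-D/def2-TZVP and 20.3 kcal/mol at ωB97M-V/def2-TZVP. Then the shift of each level, one at a time. Set against B3LYP-D3(BJ)/def2-SVP, B3LYP-D3(BJ)/def2-TZVP//B3LYP-D3(BJ)/def2-SVP lowers the barrier, counted from the reactant at its lowest located minimum, by 1.9 kcal/mol, both in electronic energy in the gas phase. Same comparison for the next functional: set against B3LYP-D3(BJ)/def2-SVP, M06-2X/6-311+G(d,p)//B3LYP-D3(BJ)/def2-SVP raises the barrier, counted from the reactant at its lowest located minimum, by 4.5 kcal/mol, both in electronic energy in the gas phase. And for the remaining one: set against B3LYP-D3(BJ)/def2-SVP, ωB97X-D/def2-TZVP//B3LYP-D3(BJ)/def2-SVP raises the barrier, counted from the reactant at its lowest located minimum, by 3.4 kcal/mol, both in electronic energy in the gas phase.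

Where does the step lead? The path closes with a -45.8 kcal/mol reaction energy in electronic energy between the minima at the two ends of the path at ωB97M-V/def2-TZVP//B3LYP-D3(BJ)/def2-SVP in the gas phase. The geometry's own level has a -50.6 kcal/mol reaction energy in electronic energy between the minima at the two ends of the path at B3LYP-D3(BJ)/def2-SVP in the gas phase. The separate molecules come to a -42.2 kcal/mol reaction energy in electronic energy between the separate, relaxed molecules of the two sides at ωB97M-V/def2-TZVP//B3LYP-D3(BJ)/def2-SVP in the gas phase. The blind forecast of -47.0 kcal/mol for the reaction energy in electronic energy between the separate, relaxed molecules of the two sides at ωB97M-V/def2-TZVP//B3LYP-D3(BJ)/def2-SVP in the gas phase lies 4.8 kcal/mol under the calculated value.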